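Rings first, as you asked how this molecule turns: a six-membered ring carrying two carbonyl groups, with a methyl group on each of its two ring nitrogens, is fused to a five-membered ring that holds a third nitrogen with its hydrogen, and a single bond ties that five-membered ring to a naphthalene, itself two fused six-membered rings. Here it is: `Cn1c(=O)n(C)c2[nH][cH:7][c:8](-[c:9]3[cH:5]ccc4ccc[cH:6][c:10]43)[c:1]2c1=[O:4]`. The numbers come from OrbMol v2, a neural network potential. Your question concerns C8-C9, the single bond between the five-membered ring and the naphthalene. The motion is a rotation about the bond between two aromatic rings, by way of the flat form. Start and end are drawn alike, and every bond stays in place. Think of C8-C9 as an axle: C8 sits between C7 and C1 in the five-membered ring, and C9 sits between C5 and C10 in the naphthalene. Of the four atoms beside the axis, C7 bears a hydrogen, C1 belongs to a fused ring, C5 bears a hydrogen and C10 belongs to a fused ring. Those two hydrogens are H7 on C7 and H5 on C5. Two atoms further out also matter: O4, the carbonyl oxygen on the carbon bonded to C1, and H6, on the ring carbon bonded to C10.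

The drawing leaves several things open. Which atoms pass which on the way over? How far does the axle turn? How tight do the two edges get? What does the climb cost, and do the two ends differ?

Take the passage first. In the flat form C1 lines up with C5, and C7 with C10. The passage with C1 facing C10 was not computed. Now follow the shape through the three points. The twist about C8-C9 reads 1° at the top, against about 50° at the outset and about 50° at the finish. The torsion C1-C8-C9-C10 is -179° at the top. Watch O4 and H5 on one edge, then H7 and H6 on the other. Where C1 passes C5, O4···H5 closes to 1.86 Å at the top. On the edge where C7 faces C10, the closest contact at the top is H7···H6 at 1.64 Å. The ring frame around the axle gives these readings. At the top the angle C7-C8-C9 comes to 127°; it is 126° at the outset and 126° at the finish. C8-C9 reads 1.50 Å at the top, against 1.48 Å at the outset and 1.48 Å at the finish.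

That leaves the energies. All is gas phase and electronic energy, with the starting form as the zero. On its way from the outset to the finish, the molecule crosses a 9.9 kcal/mol barrier. Only one starting conformer was followed. The two minima lie 0.0 kcal/mol apart, too little to call one the lower. The potential was fitted to ωB97M-V/def2-TZVPD.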